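Look at the reaction as drawn, `C[S:2][O:8][C@@H:3](c1ccc(Br)cc1)[C:5]#[CH:4]>>C[S@@:2]([CH:4]=[C:5]=[CH:3]c1ccc(Br)cc1)=[O:8]`, and take the left side. What sits on the reacting atoms? S2 carries a methyl group and is bonded to O8. O8 stands on C3, which bears a bromophenyl ring and one hydrogen. C3 is also joined to C5, the inner carbon of the alkyne, and C4 at the end of the triple bond carries a hydrogen.

What has to change? C4-S2 forms and C3-O8 breaks. C5-C3 rises to a double bond, O8-S2 rises to a double bond, and C4-C5 drops from a triple to a double bond. At the transition state the reacting atoms form a ring of five atoms.

As drawn, from left to right, this step is a [2,3]-sigmatropic rearrangement of a propargylic sulfenate to an allenyl sulfoxide.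

What would you expect from the structures alone? The forecaster reasoned that sulfur could reach the end carbon of the alkyne easily. It thought that bending the alkyne unit would cost a little. The forecaster argued that the aryl group on C3 should help as the carbon-oxygen bond stretches. The forecaster concluded that the shift should be easy. The new sulfinyl bond was expected to be the main gain. The forecaster judged that turning the alkyne into an allene would be close to neutral. The step was expected to run downhill.

How high is the barrier, then? Take this as the convention: what follows is electronic energy at ωB97M-V/def2-TZVP on geometries from B3LYP-D3(BJ)/def2-SVP in the gas phase, with each barrier counted from the reactant at its lowest located minimum, wherever nothing else is named. For this saddle point the calculation gives a barrier of 22.0 kcal/mol above the reactant at its lowest located minimum, in electronic energy at ωB97M-V/def2-TZVP//B3LYP-D3(BJ)/def2-SVP in the gas phase. The blind forecast of 16.0 kcal/mol for the barrier in electronic energy above the reactant at its lowest located minimum at ωB97M-V/def2-TZVP//B3LYP-D3(BJ)/def2-SVP in the gas phase came out 6.0 kcal/mol too low.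

Now go through the kinds of energy. Zero-point energy comes next, with a barrier of 20.5 kcal/mol above the reactant at its lowest located minimum, in electronic energy with zero-point energy at ωB97M-V/def2-TZVP//B3LYP-D3(BJ)/def2-SVP in the gas phase. Enthalpy brings a barrier of 20.3 kcal/mol above the reactant at its lowest located minimum, in enthalpy at ωB97M-V/def2-TZVP//B3LYP-D3(BJ)/def2-SVP in the gas phase. The harmonic treatment of free energy brings a barrier of 21.0 kcal/mol above the reactant at its lowest located minimum, in free energy (harmonic, 1 atm) at ωB97M-V/def2-TZVP//B3LYP-D3(BJ)/def2-SVP in the gas phase.

What does the treatment of low modes do? It gives each vibration an entropy between that of a harmonic oscillator and that of a free rotor, the softer the vibration the closer to the rotor. Treated this way, the saddle point stands at a barrier of 20.9 kcal/mol above the reactant at its lowest located minimum, in free energy (low modes after Grimme, 1 atm) at ωB97M-V/def2-TZVP//B3LYP-D3(BJ)/def2-SVP in the gas phase.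

Now change the standard state. The harmonic treatment stands at a barrier of 21.0 kcal/mol above the reactant at its lowest located minimum, in free energy (harmonic, 1 M) at ωB97M-V/def2-TZVP//B3LYP-D3(BJ)/def2-SVP in the gas phase. The treatment of low modes stands at a barrier of 20.9 kcal/mol above the reactant at its lowest located minimum, in free energy (low modes after Grimme, 1 M) at ωB97M-V/def2-TZVP//B3LYP-D3(BJ)/def2-SVP in the gas phase.

From where do you count? Every barrier so far starts at the reactant at its lowest located minimum. Counting from the other starting point yields a barrier of 22.0 kcal/mol above the minimum at the reactant end of the path, in electronic energy at ωB97M-V/def2-TZVP//B3LYP-D3(BJ)/def2-SVP in the gas phase.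

Where does the step lead? The step has a reaction energy of -6.2 kcal/mol between the reactant and the product, each at its lowest located minimum, in electronic energy at ωB97M-V/def2-TZVP//B3LYP-D3(BJ)/def2-SVP in the gas phase. The blind forecast of -19.0 kcal/mol for the reaction energy in electronic energy between the reactant and the product, each at its lowest located minimum at ωB97M-V/def2-TZVP//B3LYP-D3(BJ)/def2-SVP in the gas phase came out 12.8 kcal/mol too low. The path shows a reaction energy of -6.1 kcal/mol between the minima at the two ends of the path, in electronic energy at ωB97M-V/def2-TZVP//B3LYP-D3(BJ)/def2-SVP in the gas phase. The same path has a reaction energy of 1.0 kcal/mol between the minima at the two ends of the path, in electronic energy at B3LYP-D3(BJ)/def2-SVP in the gas phase.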